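`Fc1ccc([C:4]#[N+:2][CH2-:8])cc1.C[C:6]#[C:9]c1ccoc1>>C[C:6]1=[C:9](c2ccoc2)[C:4](c2ccc(F)cc2)=[N:2][CH2:8]1`

`Fc1ccc([C:4]#[N+:2][CH2-:8])cc1.C[C:6]#[C:9]c1ccco1>>C[C:6]1=[C:9](c2ccco2)[C:4](c2ccc(F)cc2)=[N:2][CH2:8]1`

As drawn, from left to right, either reaction is a 1,3-dipolar cycloaddition of a nitrile ylide to an alkyne.

The 3-furyl member and the 2-furyl member start from the same nitrile ylide. In this molecule, C4 carries a phenyl ring with a fluorine atom opposite the point of attachment and is triply bonded to N2. N2 bears the formal positive charge and is singly bonded to C8, a methylene end with the formal negative charge. The partner in each member is an alkyne whose triple bond joins C6 and C9, with a methyl group on C6 and a furyl group on C9. Two bonds form in each reaction: C4-C9 and C8-C6. No bond is drawn as breaking. C9-C6 drops from a triple to a double bond, and the triple bond between carbon and nitrogen in the ylide appears in the product as a double bond. The one group that is changed is the furyl group, and it sits directly on C9, an atom that gains a bond. This group is a five-membered ring of four carbons and one oxygen. In the 3-furyl member, C9 is attached to a ring carbon one atom removed from the oxygen; in the 2-furyl member, C9 is attached to a ring carbon bonded directly to the oxygen. Each product is a neutral five-membered ring running through C4, N2, C8, C6 and C9, with a ring double bond between C6 and C9, the fluorophenyl ring on C4, the methyl group on C6 and the furyl group on C9.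

No structure is optimised anew for either level: the geometries are those of B3LYP-D3(BJ)/def2-SVP; no lower barrier is named where the two lie within 1.0 kcal/mol; the barriers are told in electronic energy, in the gas phase; a barrier means, for both members, the height above the separated molecules.

At B3LYP-D3(BJ)/def2-SVP the barrier is 7.2 kcal/mol for the 3-furyl member and 5.4 kcal/mol for the 2-furyl member: the two lie 1.8 kcal/mol apart, and the 2-furyl member has the lower barrier.

The barriers at ωB97M-V/def2-TZVP are 10.1 kcal/mol for the 3-furyl member and 8.1 kcal/mol for the 2-furyl member, a gap of 2.0 kcal/mol with the 2-furyl member as the lower.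

Set against B3LYP-D3(BJ)/def2-SVP, ωB97M-V/def2-TZVP moves the 3-furyl member's barrier by +2.9 kcal/mol and the 2-furyl member's by +2.7 kcal/mol: the gap (the 2-furyl member's barrier less the 3-furyl member's) goes from -1.8 kcal/mol to -2.0 kcal/mol and so moves by 0.2 kcal/mol.

Taking the counted pairs of the class together, 136 pairs of 153 reactions, the median size of a barrier's move is 2.8 kcal/mol, that of a gap's move 0.5 kcal/mol; 0.7 kcal/mol or less holds for eight of ten gaps; of the 99 pairs whose gap is called at B3LYP-D3(BJ)/def2-SVP, the order is kept at ωB97M-V/def2-TZVP by 71, turned round by none and too close to call for 28; the count holds this pair too.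

Where a further pair of the class comes in, the gap at ωB97M-V/def2-TZVP is estimated as the gap at B3LYP-D3(BJ)/def2-SVP, plus or minus 0.7 kcal/mol in eight cases of ten; a barrier by itself moves by 2.8 kcal/mol in the median, at least twice as far as a gap (0.5 kcal/mol); these numbers are on the change of level alone, not on how true either level is.

Here the gap moves by 0.2 kcal/mol and so lies within the 0.7 kcal/mol that eight of ten keep; the order of the two holds, with the 2-furyl member the lower at B3LYP-D3(BJ)/def2-SVP as at ωB97M-V/def2-TZVP.

How often such an estimate holds was counted on some computed cases of the class; for further cases it may hold less often.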